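How high is the barrier for this step on rhodium, and what does the climb look like? Here is the drawing, start on the left and end on the right: `[Rh+2:4]<-1<-2<-3<-4(<-[n:2]5c(-c6[cH:6]cccc6O)cc([nH]c5=S)-c5c(cc(Cl)cc5)Cl)([O:3]C(C(C)(C)C)=[O:1])<-[cH]5[cH-]1[cH]2[cH]4[cH]35>>[Rh+2:4]<-1<-2<-3<-45(<-[O:3]=C([OH:1])C(C)(C)C)(<-[cH-]6[cH]4[cH]1[cH]3[cH]62)<-[n:2]1c(cc(-c2c(cc(cc2)Cl)Cl)[nH]c1=S)-c1c(O)ccc[c:6]51`

The neural network potential OrbMol v2 supplied energies and geometries. Begin with the ligand that stays on the metal throughout: N2 belongs to a six-membered ring with two nitrogens, a carbon bearing sulfur beside N2, and a dichlorophenyl group on the carbon beside the other nitrogen. At the start Rh4 bears cyclopentadienyl and pivalate. The carbon on the other flank of N2 carries a phenol ring, and C6 is the ortho carbon of that ring, with the hydroxyl on the opposite ortho position. As drawn, the step is a metalation of an aromatic carbon by rhodium, with the proton passed to a bound carboxylate. By the drawing, Rh4-C6 and H6-O1 form, and C6-H6 breaks. At the end, a new five-membered ring runs through Rh4, N2, two carbons and C6, while O1 and O3 belong to pivalic acid.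

The drawing leaves some questions open. Does C6 already sit at the metal before the step begins? At the start C6 touches Rh4, although the drawing gives no bond. How does the metal reach it? Rh4-C6 goes from 2.58 Å through 2.22 Å at the transition state to 2.02 Å. How far has H6 travelled at the top of the climb? C6-H6 runs from 1.08 Å in the first minimum to 1.26 Å at the transition state. H6-O1 is 1.43 Å at the transition state and 0.98 Å in the second minimum. The angle C6-H6-O1 measures 158° at the transition state. Does O3 stay on rhodium along the way? Rh4-O3 comes to 2.06 Å in the transition structure, against 2.03 Å in the first minimum and 2.14 Å in the second minimum. And N2? Rh4-N2 stands at 2.10 Å at the saddle point, against 2.07 Å in the first minimum and 2.08 Å in the second minimum. What bite does the new ring take? The angle N2-Rh4-C6 is 77° in the transition state and 79° in the second minimum. The angle O3-Rh4-C6 measures 102° in the transition structure.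

Now the energies. The system is a singly charged cation, taken without a counterion. OrbMol v2 aims to copy ωB97M-V/def2-TZVPD, and a small network taught at that level on like steps corrected its electronic energies. The electronic energies hold no zero-point energy, and a hydrogen moves in this step. Numbers mean gas-phase electronic energy, counted from the starting minimum. The path crosses a saddle point 4.2 kcal/mol above the start. The barrier is that of a single starting conformer. The barrier starts from the form with one free carboxylate arm, not from the chelate. The end lies 18.6 kcal/mol below the start. The remaining steps of the cycle were left out.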